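The bonds to be made and broken are named by the labels of the reaction as drawn: `C/[N:2]=[C:9](\C(F)(F)F)[O:4][c:7]1ccc(C=O)cc1>>C[N:2]([C:9](C(F)(F)F)=[O:4])[c:7]1ccc(C=O)cc1`. The step drawn here, read from left to right, is a Chapman rearrangement. The bond to be made is C7-N2, and the bond to be broken is C7-O4. Both concern C7, a carbon of a benzene ring. In the reactant, an aryl imidate, C7 is bonded to O4, O4 is bonded to C9, and C9 is joined to N2 by a double bond, so the four labelled atoms make an open chain with C7 at one end and N2 at the other. Beyond these links, C9 bears a trifluoromethyl group and N2 bears a methyl group. The benzene ring carries a formyl group on the carbon para to C7, and its other four carbons bear hydrogen. The formyl group, the methyl group and the trifluoromethyl group have the same attachments on both sides of the arrow, and the six ring carbons stay bonded to one another. Reactant and product are isomers, and one molecule stands on each side. In the same step, O4-C9 rises to a double bond and C9-N2 drops to a single bond. The product is a tertiary amide, and what is new in it is the C7-N2 bond and the carbonyl group at C9: N2 now bears the methyl group, the aryl ring and C9, C9 bears O4 and the trifluoromethyl group, and O4 bears C9 alone. In this class one molecule passes through the saddle point; level, geometries and harmonic frequencies: B3LYP-D3(BJ)/def2-SVP, gas phase; both barriers count from the reactant at its lowest located minimum. The energy that vibrations keep at absolute zero, the zero-point energy, differs between starting point and saddle point: that difference is added. A correction of -1.7 kcal/mol leads from 41.2 kcal/mol in electronic energy to 39.5 kcal/mol with zero-point energy. Four in five of 127 counted reactions of the class show a correction from -1.9 kcal/mol to -1.4 kcal/mol, median -1.7 kcal/mol. Among these reactions a correction of -1.7 kcal/mol brought the electronic barrier to the one with zero-point energy, within a margin of 0.3 kcal/mol, in at least four cases in five. 41.2 kcal/mol less 1.7 kcal/mol leaves 39.5 kcal/mol; computed: 39.5 kcal/mol; the gap, 0.0 kcal/mol, lies inside the margin.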